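The question is which bonds change in `COC[C@H:3]1[CH:2]=[CH:7][CH2:4][S:6]1(=O)=O>>COC/[CH:3]=[CH:2]\[CH:7]=[CH2:4].O=[S:6]=O` and how high the barrier of that step is.

On the left stands a five-membered ring made of S6, C3, C2, C7 and C4. S6 carries two oxygens, each doubly bonded, and is bonded to the ring carbons C3 and C4. C3 bears one hydrogen and a methoxymethyl group, a methylene joined to C3 and to an ether oxygen that carries a methyl group. C3 is a stereocentre as drawn. C4 is a plain methylene with two hydrogens, so the two carbons on sulfur are unequal: one bears the substituent and the other does not. Between them lies the ring's one carbon-carbon double bond, C2-C7, with C2 joined to C3 and C7 joined to C4.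

On the right stand two molecules, the open-chain diene `[CH2:4]=[CH:7]/[CH:2]=[CH:3]\COC` and sulfur dioxide `O=[S:6]=O`. Sulfur has left the carbon chain and taken both its oxygens along, so C3-S6 breaks and C4-S6 breaks. The chain of C3, C2, C7 and C4 stays in one piece, and the methoxymethyl group stays on C3. Across the arrow, C3-C2 rises to a double bond, C7-C4 rises to a double bond and C2-C7 drops to a single bond. On the right, the double bond between C3 and C2 is drawn cis, with the methoxymethyl group and C7 on the same side, and C3 is a stereocentre no longer. All four carbons were joined already on the left, so no bond forms between atoms that were apart.

What remains to ask is the height of the saddle point between the ring and the two products.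

Energies are electronic, at B3LYP-D3(BJ)/def2-SVP; the barrier is counted from the minimum at the reactant end of the path; each number in a solvent rests on single points at the gas-phase geometries and is set against the gas phase; 0.5 kcal/mol or less counts as about the same.

The loss of sulfur dioxide from the ring has a barrier of 21.4 kcal/mol in the gas phase.

The step joins the ring to the diene and sulfur dioxide through one saddle point.

For acetonitrile, the conductor-like model raises the barrier by 2.2 kcal/mol; SMD raises it by 2.0 kcal/mol.

S6 keeps both its oxygens on each side of the arrow.

For toluene, the conductor-like model raises the barrier by 1.3 kcal/mol; SMD raises it by 0.8 kcal/mol.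

Of the two solvents in the conductor-like model, acetonitrile gives the higher barrier, by 0.9 kcal/mol.

C2 and C7 each carry one hydrogen on both sides of the arrow.

By charge is meant the IAO charge.

The labelled atoms are, as drawn, the ring atoms C3, C2, C7, C4 and S6: C3-S6 breaks, C4-S6 breaks, C3-C2 rises to a double bond, C7-C4 rises to a double bond and C2-C7 drops to a single bond.

Signs aside, the labelled atoms bear 0.62 e less charge at the transition state than at the reactant end of the path.

Of every 100 steps computed alike whose labelled atoms bear over 0.10 e less charge, signs aside, at the transition state, acetonitrile in the conductor-like model lowers the barrier in 31, leaves it about the same in 36 and raises it in 33: this step is one of the 33 with the higher barrier; in SMD acetonitrile raises this step's barrier. B3LYP-D3(BJ)/def2-SVP puts this step's gas-phase barrier too low: on the same geometries ωB97M-V/def2-TZVP gives 37.0 kcal/mol.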